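`Cl[C:5]#[N+:7][N-:4]c1ccccc1.C[C:8]#[CH:6]>>C[c:8]1[c:5](Cl)[n:7][n:4](-c2ccccc2)[cH:6]1`

`Cl[C:5]#[N+:7][N-:4]c1ccccc1.CS[C:8]#[CH:6]>>CS[c:8]1[c:5](Cl)[n:7][n:4](-c2ccccc2)[cH:6]1`

One class holds both reactions shown: taken from left to right as drawn, either one is a 1,3-dipolar cycloaddition of a nitrile imine to an alkyne.

One group separates the two reactions: the methyl member has a methyl group on C8 of the alkyne, and the methylthio member has a methylthio group there. On the left-hand side of each stand two separate molecules. One is the nitrile imine, a chain of C5, N7 and N4, with chlorine on C5 and a phenyl ring on N4; N7 carries a formal plus charge and N4 a formal minus charge. The other is the alkyne, with C8 triply bonded to the terminal carbon C6. On the right-hand side of each stands one molecule, a five-membered ring of C5, N7, N4, C6 and C8, and the formal charges are gone. The ring has two bonds that the left-hand side lacks: C5-C8 forms, and N4-C6 forms. C5-N7 and C8-C6, triple bonds on the left-hand side, are ring bonds on the right-hand side. The changed group sits directly on C8, an atom whose bonds change, on both sides. On the right-hand side it stands on a ring carbon between C5, which holds the chlorine, and C6.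

Both reaction energies are defined alike: the difference between the separate, relaxed molecules of the two sides, with the left-hand side subtracted; the structures of reactants and products were optimised once, at B3LYP-D3(BJ)/def2-SVP, and both levels use them; which member has the lower, that is the more negative, reaction energy is said only for differences above 1.0 kcal/mol; the four reaction energies are electronic energies, computed for the gas phase. The reaction energies at B3LYP-D3(BJ)/def2-SVP are -112.3 kcal/mol (the methyl member) and -113.5 kcal/mol (the methylthio member): the methylthio member is lower in reaction energy by 1.2 kcal/mol. The methyl member has a reaction energy of -115.5 kcal/mol at ωB97M-V/def2-TZVP, the methylthio member one of -116.6 kcal/mol, so that the methylthio member lies 1.1 kcal/mol lower. The difference, the methylthio member's reaction energy less the methyl member's, is itself a reaction energy: that of a formal exchange, the methylthio member's reaction run forwards and the methyl member's run backwards. The shifts from B3LYP-D3(BJ)/def2-SVP to ωB97M-V/def2-TZVP are -3.2 kcal/mol (the methyl member) and -3.1 kcal/mol (the methylthio member): the difference goes from -1.2 kcal/mol to -1.1 kcal/mol, a change of 0.1 kcal/mol. Within the class (190 counted pairs from 199 reactions), by size, reaction energies shift by 2.0 kcal/mol in the median and differences change by 0.4 kcal/mol; eight in ten differences change by no more than 1.1 kcal/mol; a lower member is named at B3LYP-D3(BJ)/def2-SVP in 136 pairs; at ωB97M-V/def2-TZVP that member stays lower in 126, gives way in none, and the call is too close in 10; this pair is one of the pairs counted for the class. Looking ahead to the next pair of this class, the difference at B3LYP-D3(BJ)/def2-SVP is kept as the estimate at ωB97M-V/def2-TZVP, with 1.1 kcal/mol either way covering eight cases out of ten; the lower member stays the lower in 126 of 136 pairs that can be ranked; single reaction energies are shifted at least twice as much, 2.0 kcal/mol against 0.4 kcal/mol in the median; the counts compare one setting with the other and give no verdict on either level. For this pair the rule is off by 0.1 kcal/mol, a miss within the 1.1 kcal/mol that covers eight pairs in ten; at B3LYP-D3(BJ)/def2-SVP as at ωB97M-V/def2-TZVP, the lower reaction energy belongs to the methylthio member.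

How often such an estimate holds was counted on some computed cases of the class; for further cases it may hold less often.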